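The bonds to be made and broken, named by atom label, can be read from the reaction as drawn: `CC(=O)[CH:4]=[N+:1]=[N-:6].COC[CH:2]=[CH2:8]>>COC[C@H:2]1[N:6]=[N:1][C@H:4](C(C)=O)[CH2:8]1`. The step drawn here, read from left to right, is a 1,3-dipolar cycloaddition of a diazo compound to an alkene. Two bonds form, C4-C8 and N6-C2. Nothing leaves either molecule: every atom of the two reactants stands in the product. The diazo compound `CC(=O)[CH:4]=[N+:1]=[N-:6]` brings three reacting atoms in a row, C4, N1 and N6. C4 bears one hydrogen and an acetyl group, and a double bond joins it to N1. N1 carries a formal positive charge, and a double bond joins it to the terminal N6, which carries a formal negative charge. The carbonyl carbon of the acetyl group is bonded directly to C4. The alkene `[CH2:8]=[CH:2]COC` brings two reacting atoms, joined by a double bond. C8 is its methylene end, with two hydrogens, and C2 bears one hydrogen and the methoxymethyl group, whose ether oxygen stands one carbon from C2. The new bonds pair the ends of the two molecules: the diazo carbon C4 is joined to the methylene end C8, and the terminal nitrogen N6 is joined to C2, the alkene carbon that bears the methoxymethyl group. C4-N1 drops to a single bond. C8-C2 drops to a single bond. At the saddle point the reacting atoms C4, N1, N6, C2 and C8 form a ring of five atoms. The product `COC[C@@H:2]1[CH2:8][C@@H:4](C(C)=O)[N:1]=[N:6]1` is a five-membered ring with a double bond between its two nitrogens; C4 now bears the acetyl group and one hydrogen, C2 the methoxymethyl group and one hydrogen, and both are stereocentres as drawn. The geometries come from B3LYP-D3(BJ)/def2-SVP; the barriers, electronic energies in the gas phase, count from the separated molecules. This step's barrier is 18.7 kcal/mol at M06-2X/def2-TZVP and 17.0 kcal/mol at ωB97M-V/def2-TZVP: it moves by -1.7 kcal/mol. The class's own record, 633 steps computed alike: a median move of -1.5 kcal/mol, eight of ten from -2.0 kcal/mol to -0.9 kcal/mol: this step lies inside that span. A next step of this class computed alike: its barrier at M06-2X/def2-TZVP plus the class's median, give or take 0.6 kcal/mol, is what to expect at ωB97M-V/def2-TZVP: it held in eight of ten or more of these steps. Held against this step: the sum, 17.2 kcal/mol, lies 0.2 kcal/mol from the barrier at ωB97M-V/def2-TZVP, 17.0 kcal/mol: inside the allowance.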